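`C[C@]1([N+](=O)[O-])C[C@:5]2(C)[N:6]=[N:3][C@H:7]1[N:2]=[N:1]2>>C[C@]1([N+](=O)[O-])C[C:5](C)=[N:6][N:3]=[CH:7]1.[N:2]#[N:1]`

`CC1(C)C[C@@:5]2(C)[N:6]=[N:3][C@@H:7]1[N:2]=[N:1]2>>CC1(C)C[C:5](C)=[N:6][N:3]=[CH:7]1.[N:2]#[N:1]`

The two reactions drawn here belong to one class: read from left to right, each is a retro-Diels-Alder loss of dinitrogen from the bridged adduct of an azine and an alkene or allene.

The nitro member and the methyl member differ at a single ring carbon, which bears no label: in the nitro member it carries a methyl group and a nitro group, and in the methyl member it carries two methyl groups. Each reactant is a bridged bicyclic molecule. Its bridgehead atoms are C5, which bears a methyl group, and C7, which bears a hydrogen. Three bridges of two atoms join them: N6 and N3, doubly bonded to each other; N1 and N2, also doubly bonded to each other; and a methylene carbon attached to C5 with the varied carbon attached to C7. The changed group thus sits next to C7, an atom that loses a bond. The bond changes are the same in both reactions. C5-N1 and N2-C7 break. C5-N6 rises to a double bond, C7-N3 rises to a double bond, and N3-N6 drops to a single bond, while N1-N2 rises to a triple bond. One product of each reaction is dinitrogen, made up of N1 and N2. The other product is a six-membered ring that retains the varied carbon with its groups.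

Either member's barrier starts from the reactant at its lowest located minimum; both levels use one set of geometries, optimised at B3LYP-D3(BJ)/def2-SVP; electronic energy and the gas phase apply to every barrier here; no lower barrier is named where the two lie within 1.0 kcal/mol. At B3LYP-D3(BJ)/def2-SVP the barrier is 8.5 kcal/mol for the nitro member and 9.9 kcal/mol for the methyl member, a gap of 1.4 kcal/mol with the nitro member as the lower. For the nitro member the barrier at ωB97M-V/def2-TZVP is 11.4 kcal/mol, for the methyl member it is 12.7 kcal/mol, a gap of 1.3 kcal/mol with the nitro member as the lower. From B3LYP-D3(BJ)/def2-SVP to ωB97M-V/def2-TZVP the nitro member's barrier moves by +2.9 kcal/mol and the methyl member's by +2.8 kcal/mol; the methyl member's barrier less the nitro member's makes a gap of +1.4 kcal/mol before the change and of +1.3 kcal/mol after, a move of 0.1 kcal/mol. For the 416 pairs counted in this class, which 385 reactions make up, a barrier's move has a median size of 3.4 kcal/mol, a gap's move one of 0.2 kcal/mol, and eight of ten gaps move by no more than 0.4 kcal/mol; where the gap is called at B3LYP-D3(BJ)/def2-SVP, in 71 pairs, the order holds at ωB97M-V/def2-TZVP in 56, turns in none and is too close to call in 15; this pair is one of those counted. With a further pair of the class in view, the gap at B3LYP-D3(BJ)/def2-SVP stands for the gap at ωB97M-V/def2-TZVP, give or take 0.4 kcal/mol in eight cases of ten; against a gap's 0.2 kcal/mol, a barrier's own median move is 3.4 kcal/mol: twice as much or more; none of these numbers says how accurate either level is. With 0.1 kcal/mol, the move of this pair's gap lies within the allowance of 0.4 kcal/mol; the pair's order holds: the nitro member has the lower barrier at B3LYP-D3(BJ)/def2-SVP and at ωB97M-V/def2-TZVP.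

How often such an estimate holds was counted on some computed cases of the class; for further cases it may hold less often.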